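The bonds to be made and broken can be named from the drawn reaction, `COC(=O)[c:8]1nc[cH:7][n:5][n:3]1.Cl[C:1]#[CH:6]>>COC(=O)[c:8]1nc[cH:7][c:1](Cl)[cH:6]1.[N:5]#[N:3]`: C8-C6 and C7-C1 form, while C8-N3 and N5-C7 break.

As drawn, from left to right, this step is a Diels-Alder reaction of a triazine or pyridazine with an alkyne in which dinitrogen leaves in the same kinetic step.

From the saddle point the path followed at this level leads down to the aromatic ring and dinitrogen and passes the bicyclic adduct's geometry without stopping at a minimum.

What is the triazine? `COC(=O)[c:8]1nc[cH:7][n:5][n:3]1` is a six-membered ring with three nitrogen atoms. N3 and N5 are bonded to each other, and the remaining nitrogen stands between C8 and an unlabelled ring carbon. C8 bears the methyl ester group and is bonded to N3. C7 bears a hydrogen and is bonded to N5.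

What is the alkyne? `[CH:6]#[C:1]Cl` is chloroacetylene, with a triple bond between C6 and C1. C1 bears the chlorine and C6 the hydrogen.

Which alkyne carbon bonds to which ring carbon? The hydrogen-bearing C6 bonds to the ester-bearing C8, and the chlorine-bearing C1 bonds to C7.

What becomes of N3 and N5? They form `N#N`, with a triple bond between them.

What is new in the product? `COC(=O)[c:8]1[cH:6][c:1](Cl)[cH:7]cn1` has a pyridine ring with one nitrogen atom, in which C6 and C1 stand where N3 and N5 stood. C1 bears the chlorine, and C6 bears a hydrogen.

B3LYP-D3(BJ)/def2-SVP for energies, geometries and harmonic frequencies alike, ideal gases at 298.15 K and 1 atm each; in this class two molecules meet at the saddle point, and barriers count from the separated molecules.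

The Gibbs free energy of activation is the electronic barrier plus the changes in zero-point energy and thermal enthalpy, plus the entropy term, which is minus the temperature times the change in entropy.

+12.0 kcal/mol: that is the correction of this step, whose barrier is 18.9 kcal/mol in electronic energy and 30.9 kcal/mol in free energy.

Taken alone the entropy term amounts to +12.2 kcal/mol; joining two freely moving molecules into one unit at the saddle point trades translation and rotation for vibration.

Counted over 40 of the class's steps, the correction has a median of +13.8 kcal/mol; the middle four fifths reach from +12.2 kcal/mol to +14.7 kcal/mol; the step told here lies under that range.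

To estimate a further step of this class, add 13.8 kcal/mol to its electronic barrier and expect to be within 1.6 kcal/mol, as for at least four in five counted steps.

Applied here the rule yields 32.7 kcal/mol, the calculation 30.9 kcal/mol; that leaves 1.8 kcal/mol, which is outside the margin.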